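`CC(C)[C:5](=[O:9])[CH:8]=[C:6]=[O:7].C[C:4]#[CH:3]`

What happens to the reaction with propyne when the isopropyl group on C5 is replaced by a 4-pyridyl group?

Start with what stays put. Both reactions use the same alkyne, `C[C:4]#[CH:3]`, and the same reacting chain: C5 carries O9 and is joined to C8, and C8 is joined to C6, which carries O7. The isopropyl member, drawn in full, is `CC(C)[C:5](=[O:9])[CH:8]=[C:6]=[O:7].C[C:4]#[CH:3]>>CC(C)[c:5]1[o:9][cH:3][c:4](C)[c:6](=[O:7])[cH:8]1`. Two bonds form, O9-C3 and C6-C4, and the product `C[c:4]1[cH:3][o:9][c:5](C(C)C)[cH:8][c:6]1=[O:7]` has a six-membered ring. In the same step C5-C8 rises to a double bond, O9-C5 and C6-C8 drop to single bonds, and C3-C4 drops from a triple to a double bond.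

What changes is the group on C5: the isopropyl group in `CC(C)[C:5](=[O:9])[CH:8]=[C:6]=[O:7]`, the 4-pyridyl group in `[O:7]=[C:6]=[CH:8][C:5](=[O:9])c1ccncc1`. C5 belongs to neither of the two forming bonds, yet it stands right next to O9, one end of O9-C3. C6, one end of C6-C4, lies beyond C8.

Three questions open up. How high is the barrier in each member? What happens at O9-C3, the new bond beside the group? And what happens at C6-C4, at the other end of the chain?

Take the barrier. Barriers are counted from the separated molecules; unless something else is named they are given in electronic energy, in the gas phase, at ωB97M-V/def2-TZVP//B3LYP-D3(BJ)/def2-SVP. Going from the 4-pyridyl member to the isopropyl member raises the barrier in electronic energy above the separated molecules at ωB97M-V/def2-TZVP//B3LYP-D3(BJ)/def2-SVP in the gas phase by 1.1 kcal/mol, from 24.2 kcal/mol to 25.3 kcal/mol.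

Now look at the transition state of each member, one bond at a time. By bond order is meant the Wiberg bond order in the IAO basis, by charge the IAO charge, at B3LYP-D3(BJ)/def2-SVP. The optimised structure of the 4-pyridyl member has lengths of 2.19 Å for O9-C3 and 2.09 Å for C6-C4 at the transition state of the 4-pyridyl member. The isopropyl member has lengths of 2.19 Å for O9-C3 and 2.13 Å for C6-C4 at the transition state of the isopropyl member.

Begin with the bond beside the group, and with the atoms around it: the two members are about the same in the O9-C3 distance, the charge on O9, the charge on C6, the charge on C3 and the charge on C4, all at the transition state. Then comes the bond at the other end of the chain: C6-C4 at the transition state of the isopropyl member, 2.13 Å, is longer than that bond at the transition state of the 4-pyridyl member, 2.09 Å.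

Which new bond has come further in the 4-pyridyl structure? C6-C4 is further along than O9-C3 at the transition state of the 4-pyridyl member.

Where on the path does the saddle point stand? The transition state is early in both members.

And where does the step end? The reaction energy in electronic energy between the separate, relaxed molecules of the two sides at ωB97M-V/def2-TZVP//B3LYP-D3(BJ)/def2-SVP in the gas phase for the 4-pyridyl member, -56.1 kcal/mol, and that for the isopropyl member, -56.9 kcal/mol, are about the same.

One more look at the two barriers: the barrier in electronic energy above the separated molecules at B3LYP-D3(BJ)/def2-SVP in the gas phase for the 4-pyridyl member, 16.0 kcal/mol, is lower than that for the isopropyl member, 17.3 kcal/mol.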